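We put the step on the board: `[C:1](c1cc(c(OC)c(OC)c1)OC)(/[CH:3]=[CH:6]/c1cc(c(OC)cc1)N)=[CH2:9].C1CCCC[CH:2]1>>c1c([C:1]([CH2:9][CH:2]2CCCCC2)/[CH:3]=[CH:6]/c2cc(c(OC)cc2)N)cc(OC)c(c1OC)OC`. The forecaster thought of a secondary alkyl radical attacking the unsubstituted terminal carbon C9 of a conjugated diene. It reasoned that the radical would move to C1. The forecaster expected that centre to be tertiary and strongly delocalised: allylic through C3 and C6 into the methoxy- and amino-bearing ring, and benzylic into the trimethoxyphenyl ring. The forecaster inferred a clearly exothermic step and an easy addition. It reasoned that such a driving force should bring an early transition state.

The forecaster thought the cyclohexyl radical nucleophilic. It argued that the methoxy and amino groups would raise the acceptor orbitals, so that charge transfer would help little. It expected the extended conjugation to narrow the frontier gap. The bare methylene should be open to attack. Only the secondary radical centre with its ring hydrogens should hinder the approach. It expected the trimethoxyphenyl ring to twist out of the diene plane, and it judged that this loss of conjugation would keep the barrier from collapsing. The forecaster thought that dispersion would bind the partners against the large aromatic surface. It reasoned that this binding should lift the barrier, and it assumed that part of the binding would persist at the transition state. The forecaster pictured a long separation for the forming bond C9-C2, beyond an ordinary bond.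

Now we turn to the calculation. What happens here is an attack of a carbon radical at the methylene carbon of a vinyl arene. The neural network potential OrbMol v2 yielded energies and geometries. The measure is gas-phase electronic energy, from the two partners' complex.

How high is the climb for the radical? The calculation arrives at a barrier of 7.5 kcal/mol. The blind forecast of 6.5 kcal/mol for the barrier proved 1.0 kcal/mol too low. Next comes a -35.8 kcal/mol reaction energy, from the first minimum to the last. A single arrangement and conformer of the partners was followed, and a lower one is not ruled out.

Now we look at the carbon chain that runs from C9 through C1 and C3 to C6. As drawn, the reactant has a double bond at C9-C1, a single bond at C1-C3 and a double bond at C3-C6. We set three pictures side by side. The reactant has C9-C1 at 1.34 Å at the path's start, a C1-C3 distance of 1.47 Å at the path's start and a C3-C6 distance of 1.33 Å at the reactant end of the path. The product has C9-C1 of length 1.51 Å at the path's product end, a C1-C3 distance of 1.38 Å at the end of the path and a C3-C6 distance of 1.39 Å at the path's end. The transition state has C9-C1 measuring 1.36 Å in the transition structure, a C1-C3 distance of 1.46 Å at the transition state and a C3-C6 distance of 1.34 Å at the saddle point.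

That leaves the one bond that forms, C9-C2. The product holds a C9-C2 distance of 1.54 Å at the product end of the path. The optimised saddle structure has C9-C2 of length 2.41 Å at the transition state. The forecast of 2.35 Å for C9-C2 was 0.06 Å too short. The potential mimics ωB97M-V with def2-TZVPD.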